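Let us start with what sits on each atom that is going to react, and put the whole change on the board: `C/[CH:7]=[S+:3]/[O-:8].FC(F)[C:4]1=[CH:2]CCCC1>>C[C@H:7]1[S:3][O:8][C@@:4]2(C(F)F)CCCC[C@@H:2]12`. On the left, C7 carries a methyl group and one hydrogen and is double-bonded to S3. S3 bears the formal positive charge, and O8 on S3 bears the formal negative charge. In the other molecule, C4 carries the difluoromethyl group, C2 carries one hydrogen, and these two atoms share a double bond inside a six-membered ring. Reading across the arrow, we see that C7-C2 forms and O8-C4 forms. C7-S3 drops to a single bond, C2-C4 drops to a single bond, and a five-membered ring closes through C7, S3, O8, C4 and C2, fused to the six-membered ring.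

As drawn, from left to right, this step is a 1,3-dipolar cycloaddition of a sulfine (a thiocarbonyl oxide) to an alkene. The ring that holds the reacting double bond sits under the dipole's middle atom, and the group on that ring's reacting carbon points away from that atom.

Now to the question on the board. We say "the barrier" of this step, but what number do we mean by it? How high does the saddle point stand above the two molecules apart? And when the geometries stay put and only the method changes, what happens to that height?

We need to fix our terms before we write any energy down: what follows is electronic energy at ωB97M-V/def2-TZVP on geometries from B3LYP-D3(BJ)/def2-SVP in the gas phase wherever nothing else is named, with each barrier counted from the separated molecules. In the calculation, the saddle point of this step has a barrier of 19.2 kcal/mol in electronic energy above the separated molecules at ωB97M-V/def2-TZVP//B3LYP-D3(BJ)/def2-SVP in the gas phase.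

Next we keep the same structures and let other methods price them. With the saddle point and the minima on both sides kept as optimised at B3LYP-D3(BJ)/def2-SVP, the barrier in electronic energy above the separated molecules in the gas phase comes to 6.6 kcal/mol at B3LYP-D3(BJ)/def2-SVP, 7.6 kcal/mol at B3LYP-D3(BJ)/6-31G(d), 11.7 kcal/mol at M06-2X/6-311+G(d,p), 22.8 kcal/mol at ωB97X-D/def2-TZVP and 19.2 kcal/mol at ωB97M-V/def2-TZVP.

Each of those values can be read against the method that produced the geometries, and we take the pairs one at a time. We start with the pair that shares a functional: in electronic energy in the gas phase, the change from B3LYP-D3(BJ)/def2-SVP to B3LYP-D3(BJ)/6-31G(d)//B3LYP-D3(BJ)/def2-SVP moves the barrier, counted from the separated molecules, by 1.0 kcal/mol, which counts as about the same. A change of functional and basis set comes next: in electronic energy in the gas phase, the change from B3LYP-D3(BJ)/def2-SVP to M06-2X/6-311+G(d,p)//B3LYP-D3(BJ)/def2-SVP raises the barrier, counted from the separated molecules, by 5.1 kcal/mol. We close the round with the third pairing: in electronic energy in the gas phase, the change from B3LYP-D3(BJ)/def2-SVP to ωB97X-D/def2-TZVP//B3LYP-D3(BJ)/def2-SVP raises the barrier, counted from the separated molecules, by 16.2 kcal/mol.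

That leaves the other end of the path, where the new ring stands with C7-C2 and O8-C4 in place. The step has a reaction energy in electronic energy between the minima at the two ends of the path at ωB97M-V/def2-TZVP//B3LYP-D3(BJ)/def2-SVP in the gas phase that comes to -28.0 kcal/mol. The path has a reaction energy in electronic energy between the minima at the two ends of the path at B3LYP-D3(BJ)/def2-SVP in the gas phase that comes to -33.4 kcal/mol.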